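Look at this case the way the forecaster had to. It could see the structures, the bonds that change, the level and the medium, and it could see no number from the calculation: no energy, no length, no bond order. Here is the step on the board: `COC[C:3]1=[CH:5][C@H:4](c2ccccc2)[S:2](=O)(=O)[CH2:8]1>>COC[C:3](/[CH:5]=[CH:4]\c1ccccc1)=[CH2:8].O=[S:2]=O`. As drawn, from left to right, this step is a cheletropic loss of sulfur dioxide from a 3-sulfolene to a diene.

Read the left side with me. The ring has five atoms: S2, C4, C5, C3 and C8. Sulfur carries two oxygens, C4 carries a phenyl group, C3 carries a methoxymethyl group, and C8 is a methylene. The ring double bond joins C3 and C5. Now the right side. Sulfur has left with both of its oxygens, and what remains is a diene running over C8, C3, C5 and C4, with the phenyl group on C4. So which bonds must change? C4-S2 breaks and C8-S2 breaks. C4-C5 rises to a double bond, C3-C8 rises to a double bond, and C5-C3 drops to a single bond.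

What can you reason from that alone? The forecaster reasoned that both carbon-sulfur bonds would lengthen together in one concerted step. It reasoned that two strong single bonds would have to go while the new pi bonds would be only partly formed at the saddle, and that a barrier would remain for that reason.

What about the two ends of the ring? The forecaster expected the phenyl group to spread the radical-like character developing at C4, so that C4-S2 should run ahead and stand clearly longer at the transition state. With only a plain methylene at C8, the forecaster expected C8-S2 to lag and stay shorter.

And the height of the barrier? The phenyl group should also turn toward the interior of the diene as the ring opens, and the forecaster argued that this cost would offset its electronic help. The forecaster judged that the phenyl group would bring the barrier no net relief.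

And the look of the transition state? The forecaster reasoned that both carbon-sulfur bonds would be clearly stretched while the diene conjugation would be only partly established; it concluded that the transition state should be central.

Now to the calculation, starting with the bonds that break. Begin at the phenyl end of the ring, where the optimised structures have C4-S2 measuring 1.88 Å at the reactant end of the path and C4-S2 measuring 2.51 Å at the transition state. The forecast of 2.48 Å for C4-S2 was 0.03 Å too short, which counts as a hit. The methylene end comes next, with C8-S2 measuring 1.84 Å at the reactant end of the path and then C8-S2 measuring 2.20 Å at the transition state. The forecast of 2.25 Å for C8-S2 was 0.05 Å too long, which counts as a hit.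

How high is the pass, then? One note on the energies: barriers are counted from the reactant at its lowest located minimum; unless something else is named they are given in free energy (low modes after Grimme, 1 M), in the gas phase, at ωB97X-D/def2-SVP//B3LYP-D3(BJ)/def2-SVP. The step costs a barrier of 26.3 kcal/mol in free energy (low modes after Grimme, 1 M) above the reactant at its lowest located minimum at ωB97X-D/def2-SVP//B3LYP-D3(BJ)/def2-SVP in the gas phase. The blind forecast of 31.0 kcal/mol for the barrier in free energy (low modes after Grimme, 1 M) above the reactant at its lowest located minimum at ωB97X-D/def2-SVP//B3LYP-D3(BJ)/def2-SVP in the gas phase was 4.7 kcal/mol too high. For the step as a whole, the calculation gives a 1.8 kcal/mol reaction energy in free energy (low modes after Grimme, 1 M) between the separate, relaxed molecules of the two sides at ωB97X-D/def2-SVP//B3LYP-D3(BJ)/def2-SVP in the gas phase.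

So what does the transition state look like? Bond orders are Wiberg bond orders in the IAO basis and charges are IAO charges, at B3LYP-D3(BJ)/def2-SVP. Begin with the charges, atom by atom. On sulfur you find a charge of 1.89 e on S2 at the reactant end of the path, and then a charge of 1.49 e on S2 at the transition state. The phenyl-bearing carbon has a charge of -0.28 e on C4 at the reactant end of the path, and then a charge of -0.14 e on C4 at the transition state. The methylene carbon has a charge of -0.45 e on C8 at the reactant end of the path, and then a charge of -0.35 e on C8 at the transition state.

Now the bonds themselves. For the two that break, read a C4-S2 bond order of 0.24 and a C8-S2 bond order of 0.41. Along the carbons of the diene you find a C4-C5 bond order of 1.37, a C3-C8 bond order of 1.30 and a C5-C3 bond order of 1.48. How far have the breaking bonds come? C4-S2 has made 66% of its change in bond order, and C8-S2 has made 46% of its change in bond order. The two breaking bonds have made 56% of their change in bond order on average, and the step has a synchronicity of 0.83 at the transition state. The path runs in one stage. The blind forecast that the transition state would be central holds: the transition state is central.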